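Let us begin with what the forecaster had in front of it: the structures, the bonds that change, the level, the medium and the question asked, and not a single number of the calculation. So we draw what it saw. On the board we have `C1CC[S:4]CC1.C1C[CH:6]([Br:5])C1>>C1CC[S+:4]([CH:6]2CCC2)CC1.[Br-:5]`. As drawn, from left to right, this step is a bimolecular alkylation of a sulfide by an alkyl halide to a sulfonium salt. Partner A is `C1CC[S:4]CC1`, which bears S4, and partner B is `[Br:5][CH:6]1CCC1`, which bears Br5 and C6.

Partner A is a ring of six atoms, five of them carbon. Partner B is a ring of four carbons. S4 is a ring member with no formal charge, and C6 is the ring carbon that carries Br5. The left side of the board shows two neutral molecules, and the right side shows a cation and a bromide anion. S4-C6 forms and C6-Br5 breaks.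

Now we follow the forecaster from those drawings. The forecaster reasoned that inversion at C6 would push that carbon toward a flat, trigonal arrangement. It reasoned that the small ring angle should resist opening, and that the cost at the transition state would exceed that of an open-chain secondary bromide. The forecaster judged the sulfur to be a soft and moderately strong nucleophile. It concluded that the barrier should lie clearly above that of a simple primary bromide with the same nucleophile. The forecaster argued that the products would be charge-separated, and that bromide would have to take up negative charge before it is freed. It concluded that the transition state should be late. The forecaster expected C6-Br5 to be clearly stretched at that point. It expected S4-C6 to be still long yet inside bonding distance.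

Now we turn to the calculation and take one question at a time. Does anything sit on the path between its two ends? The path runs in one stage.

Take the bond that has to go. The reactant side of the path has a C6-Br5 distance of 1.99 Å at the reactant end of the path, and the optimised saddle point has a C6-Br5 distance of 2.67 Å at the transition state. The forecast of 2.48 Å for C6-Br5 is 0.19 Å shorter than the calculated value.

Then the bond that has to come. The product side of the path has an S4-C6 distance of 1.83 Å at the product end of the path, and the saddle point has an S4-C6 distance of 2.64 Å at the transition state. The forecast of 2.35 Å for S4-C6 is 0.29 Å shorter than the calculated value. The three reacting atoms at that geometry span an angle S4-C6-Br5 of 153° at the transition state.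

How high is the climb to that geometry? We need our conventions on the board for this one. Barriers are counted from the complex of the two partners; unless something else is named they are given in electronic energy, in a conductor-like polarizable continuum model of acetonitrile, at ωB97M-V/def2-TZVP//B3LYP-D3(BJ)/ma-def2-SVP (with p functions on hydrogen); the geometries were optimised in that medium too. We can ask what each partner pays in distortion. The electronic distortion energy of partner B at B3LYP-D3(BJ)/ma-def2-SVP (with p functions on hydrogen) in a conductor-like polarizable continuum model of acetonitrile, 24.7 kcal/mol, is larger than that of partner A, 0.1 kcal/mol. The calculation also has an electronic interaction energy of -10.5 kcal/mol between the two distorted partners at the transition state at B3LYP-D3(BJ)/ma-def2-SVP (with p functions on hydrogen) in a conductor-like polarizable continuum model of acetonitrile.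

What does the medium do to the climb? Going from the gas phase to a conductor-like polarizable continuum model of acetonitrile at B3LYP-D3(BJ)/ma-def2-SVP (with p functions on hydrogen), both on the geometries optimised in a conductor-like polarizable continuum model of acetonitrile, in electronic energy, lowers the barrier, counted from the separated molecules, by 9.7 kcal/mol.

Next we keep the geometries and vary the method. With the saddle point and the minima on both sides kept as optimised at B3LYP-D3(BJ)/ma-def2-SVP (with p functions on hydrogen), the barrier in electronic energy above the complex of the two partners in a conductor-like polarizable continuum model of acetonitrile comes to 18.8 kcal/mol at B3LYP-D3(BJ)/ma-def2-SVP (with p functions on hydrogen), 19.2 kcal/mol at B3LYP-D3(BJ)/def2-TZVP, 22.7 kcal/mol at PBE0-D3(BJ)/def2-TZVP, 25.8 kcal/mol at ωB97X-D/def2-TZVP and 24.6 kcal/mol at ωB97M-V/def2-TZVP. The blind forecast of 27.0 kcal/mol for the barrier in electronic energy above the complex of the two partners at ωB97M-V/def2-TZVP//B3LYP-D3(BJ)/ma-def2-SVP (with p functions on hydrogen) in a conductor-like polarizable continuum model of acetonitrile lies 2.4 kcal/mol over the calculated value.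

We still owe the other end of the path. Across the whole path, the calculation has a reaction energy in electronic energy between the minima at the two ends of the path at ωB97M-V/def2-TZVP//B3LYP-D3(BJ)/ma-def2-SVP (with p functions on hydrogen) in a conductor-like polarizable continuum model of acetonitrile that comes to -10.2 kcal/mol.

Now let us look at the electrons. Which pairing of frontier orbitals lies closer? The gap from the HOMO of partner A to the LUMO of partner B at B3LYP-D3(BJ)/ma-def2-SVP (with p functions on hydrogen), 5.7 eV, is smaller than the gap from the HOMO of partner B to the LUMO of partner A at B3LYP-D3(BJ)/ma-def2-SVP (with p functions on hydrogen), 8.0 eV.

For the next questions we fix our terms. Charges are IAO charges and bond orders are Wiberg bond orders in the IAO basis, at B3LYP-D3(BJ)/ma-def2-SVP (with p functions on hydrogen). On S4 we set a charge of 0.00 e on S4 at the reactant end of the path beside a charge of 0.18 e on S4 at the transition state. Between the partners, partner A has given up 0.25 e of charge at the transition state, and partner B has taken up 0.25 e of charge at the transition state.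

That leaves the bonds themselves at the saddle point, where we find an S4-C6 bond order of 0.30 at the transition state and a C6-Br5 bond order of 0.37. Measured against the ends of the path, S4-C6 has covered 31% of the way to its product bond order, and C6-Br5 has covered 61% of the way to its product bond order. On average the two forming and breaking bonds stand at 46% of their change in bond order, with a synchronicity of 0.67 at the transition state.

So where along the path does the saddle point stand? The blind forecast that the transition state would be late does not hold: the transition state is central.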